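A: The groups can be read off the drawing: `Clc1cc(Cl)ccc1-n1c([nH]cc([CH2:1]c2cccs2)/c1=N/[H])=O.c12ccccc2C([N:6](C1=O)[O:8])=O>>c1c(c(-n2/c(=N\[H])c(c[nH]c2=O)[CH:1]c2cccs2)ccc1Cl)Cl.O=C1c2ccccc2C([N:6]1[OH:8])=O`. C1 bears H1, a thiophene ring and a carbon of the heterocycle, and that carbon is bonded to the carbon carrying the imine group. In the phthalimide oxyl, O8 sits on N6, and both ring neighbours of N6 are carbonyl carbons.

B: Which bonds change as drawn?

A: H1-O8 forms and C1-H1 breaks. The substrate gives up H1, the phthalimide oxyl takes it up on O8, and C1 is drawn as a radical centre in the product. As drawn, the step is a hydrogen atom transfer to the phthalimide N-oxyl radical.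

B: What is open, then? Do the two rings on C1 and the two carbonyl groups beside N6 leave a mark on the geometry? And how long are C1-H1 and H1-O8 at the saddle?

A: The optimised structures have C1-H1 at 1.09 Å at the path's reactant end and a C1-H1 distance of 1.26 Å at the saddle point. Next to them stand an H1-O8 distance of 1.30 Å in the transition state and an H1-O8 distance of 0.98 Å in the path's last minimum.

B: N6-O8 is drawn as a single bond on both sides. Do the computed lengths tell the same story as the drawing?

A: In the calculation, the phthalimide fragment shows an N6-O8 length of 1.25 Å at the reactant end, an N6-O8 distance of 1.31 Å at the saddle and an N6-O8 distance of 1.36 Å at the product end.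

B: Now the energy. What is the barrier?

A: On the energy, the measure is gas-phase free energy (Grimme's treatment of low modes, at 298 K and 1 atm), from the two partners' complex. A neural network potential named OrbMol v2 yielded the coordinates and energies. The potential was trained to match ωB97M-V/def2-TZVPD. A small network taught on like steps at the potential's target DFT level adjusted the electronic energies and left the geometries unchanged. The computation finds a barrier of 16.4 kcal/mol. The barrier is counted from one arrangement and conformer of the partners, and a lower one may exist.

B: And where do the two products lie?

A: The step has a reaction energy that comes to -3.4 kcal/mol between the two end minima, the products staying together as one complex. The correction enters the electronic energy only, and the thermal terms are the potential's own.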